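Student: When a paper quotes a barrier for a ring closure like this one, how much does that number move if the level of theory is changed?

Tutor: Let us start with the molecule itself, `C[C:6](C)=[C:1](N)O[C:9](N)=[O:7]`. C6 carries two methyl groups and is joined to C1 by a double bond. C1 bears an amino group and an oxygen atom, and that oxygen leads on to C9. C9 in turn bears a second amino group and the carbonyl oxygen O7. So two double bonds stand in one chain, linked through a single oxygen atom.

Now look at the product, `C[C:6]1(C)[O:7][C@:9]2(N)O[C@@:1]21N`. Two new bonds are drawn there. C9-C1 forms, and with the bridging oxygen this closes a three-membered ring. C6-O7 forms, and this closes a four-membered ring made of C6, O7, C9 and C1. In the same step C1-C6 drops to a single bond, and C9-O7 drops to a single bond. The two rings of the product share the C9-C1 bond. At the saddle point the four reacting atoms themselves form a ring of four.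

The saddle point and the minima on both sides of it were optimised at B3LYP-D3(BJ)/def2-SVP in the gas phase. Every other level is a single point on those same structures. Two questions are open. By how much does the barrier move when we leave the level of the geometries? And how high is the climb at each level?

A convention comes before any energy: energies are given in electronic energy at B3LYP-D3(BJ)/def2-SVP in the gas phase, unless something else is named, and a barrier is counted from the minimum at the reactant end of the path.

We take the shifts in turn, beginning with the level that keeps the basis set. The calculation gives that going from B3LYP-D3(BJ)/def2-SVP to B3LYP/def2-SVP//B3LYP-D3(BJ)/def2-SVP, in electronic energy in the gas phase, moves the barrier, counted from the minimum at the reactant end of the path, by 0.8 kcal/mol, which counts as about the same. Next comes a level with another name in both of its parts, and here the calculation gives that going from B3LYP-D3(BJ)/def2-SVP to M06-2X/def2-TZVP//B3LYP-D3(BJ)/def2-SVP, in electronic energy in the gas phase, raises the barrier, counted from the minimum at the reactant end of the path, by 1.2 kcal/mol. For the last level on our list, the calculation gives that going from B3LYP-D3(BJ)/def2-SVP to ωB97M-V/def2-TZVP//B3LYP-D3(BJ)/def2-SVP, in electronic energy in the gas phase, lowers the barrier, counted from the minimum at the reactant end of the path, by 1.9 kcal/mol.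

Those are the shifts for this one saddle point. What remains is the height of the barrier itself, in the same order of levels. According to the calculation, with the saddle point and the minima on both sides kept as optimised at B3LYP-D3(BJ)/def2-SVP, the barrier in electronic energy above the minimum at the reactant end of the path in the gas phase comes to 78.0 kcal/mol at B3LYP-D3(BJ)/def2-SVP, 78.8 kcal/mol at B3LYP/def2-SVP, 79.2 kcal/mol at M06-2X/def2-TZVP and 76.1 kcal/mol at ωB97M-V/def2-TZVP.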